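`N=[C:1](N)[NH2:4].C=[CH:9][N:2](C)C`

Bonds to make: N2-C1 and C9-N4, both new bonds. Bonds to give up: C1-N4 breaks and N2-C9 breaks. The whole step is `N=[C:1](N)[NH2:4].C=[CH:9][N:2](C)C>>[H]/N=[C:1](\N)[N:2](C)C.C=[CH:9][NH2:4]`.

Reading the structures. In `N=[C:1](N)[NH2:4]` C1 carries three nitrogens, one of them drawn as the imine, and N4 is one of the two amino groups. In `C=[CH:9][N:2](C)C` C9 is the inner vinyl carbon and N2 is the nitrogen with two methyl groups. The two molecules swap their amino groups: the dimethylamino group goes to C1, the plain amino group goes to C9. Products are `[H]/N=[C:1](\N)[N:2](C)C` and `C=[CH:9][NH2:4]`. The four reacting atoms C1, N4, C9 and N2 close a ring of four atoms at the transition state. The hydrogen count on N4 is the same on both sides, so no hydrogen has to shift.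

Questions for myself. How are the four ring distances spread at the saddle point? Which of the two new bonds has come further? Which of the two old bonds has given up a greater share? How high is the barrier for a four-membered swap like this, and how do the two sides compare?

The saddle point and the energies are the RGD1 data set's: electronic energies at B3LYP-D3/TZVP in the gas phase, each side as the set optimised it, each molecule on its own. The set assigned the saddle point to this reaction with a trained classifier and reports no path followed from it at a DFT level. Bond orders (Wiberg, IAO basis) and IAO charges are ours, at B3LYP-D3(BJ)/def2-SVP on the set's geometries.

Geometry of the ring: the optimised saddle point has N2-C1 at 2.16 Å and C9-N4 at 1.49 Å and C1-N4 at 1.51 Å and N2-C9 at 2.02 Å at the transition state. So there are two kinds of contact in one ring, and the bond orders put figures on them. For the new bonds, the bond order of C9-N4 at the transition state, 0.89, is larger than that of N2-C1, 0.24. For the old bonds, the bond order of C1-N4 at the transition state, 0.84, is larger than that of N2-C9, 0.38.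

Now each bond's share of its own change. On the forming pair: C9-N4 has made 76% of its change in bond order at the transition state, and N2-C1 has made 21% of its change in bond order. On the breaking pair: N2-C9 has made 67% of its change in bond order, and C1-N4 has made 25% of its change in bond order. Around C1, at the transition state, C1-N4 and N2-C1 are about equally far along. Around N2, N2-C9 is further along than N2-C1 at the transition state. As a single index of evenness the calculation gives a synchronicity of 0.66 at the transition state. Where does the saddle point sit between the two sides? The four forming and breaking bonds have made 47% of their change in bond order on average at the transition state, and this is a central transition state.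

Energies. The climb comes out as a barrier of 74.7 kcal/mol above the separate reactants. Setting products against reactants, the computed result is a 2.9 kcal/mol reaction energy. For the back reaction there is a reverse barrier above the separate products that comes to 71.8 kcal/mol.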